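What sits on the reacting atoms? In `C[Se:9]c1ccccc1Cl` the selenium Se9 carries a methyl group and a benzene ring, and the ring has a chlorine on the carbon next to the one bonded to Se9. In `C[C:8](=[O:3])[O:6][OH:5]` the outer oxygen O5 carries H5 and is bonded to O6. O6 is bonded to C8, which also carries the doubly bonded O3 and a methyl group. The reaction as drawn is `C[Se:9]c1ccccc1Cl.C[C:8](=[O:3])[O:6][OH:5]>>C[Se@:9](c1ccccc1Cl)=[O:5].C[C:8]([OH:3])=[O:6]`. As drawn, from left to right, this step is an oxidation of a selenide to the selenoxide by a peracid.

Which bonds must change? Se9-O5 forms and H5-O3 forms, while O5-H5 and O5-O6 break. In the drawn acid C8-O3 drops to a single bond and O6-C8 rises to a double bond.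

How high should the climb be, and what should the step release? The forecaster reasoned that passing H5 to O3 within the peracid would let the acid depart neutral and would hold the barrier down. It thought the selenium lone pair should attack O5 easily. The forecaster expected the chlorine on the ring to raise the barrier a little by lowering the lone-pair energy. The forecaster reasoned that a weak oxygen-oxygen single bond would be traded for a strong polar selenium-oxygen bond. It expected that exchange to release energy, and it thought the normal hydroxyl and carbonyl pair of the acid should add to the release.

From here on, unless something else is named, an energy here is an electronic energy at ωB97M-V/def2-TZVP on geometries from B3LYP-D3(BJ)/def2-SVP in the gas phase, and a barrier is counted from the complex of the two partners. The calculation arrives at a barrier of 22.9 kcal/mol in electronic energy above the complex of the two partners at ωB97M-V/def2-TZVP//B3LYP-D3(BJ)/def2-SVP in the gas phase. The blind forecast of 12.0 kcal/mol for the barrier in electronic energy above the complex of the two partners at ωB97M-V/def2-TZVP//B3LYP-D3(BJ)/def2-SVP in the gas phase was 10.9 kcal/mol too low.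

What becomes of that number as the kind of energy changes? With zero-point energy the step has a barrier of 21.6 kcal/mol in electronic energy with zero-point energy above the complex of the two partners at ωB97M-V/def2-TZVP//B3LYP-D3(BJ)/def2-SVP in the gas phase. Enthalpy brings a barrier of 21.3 kcal/mol in enthalpy above the complex of the two partners at ωB97M-V/def2-TZVP//B3LYP-D3(BJ)/def2-SVP in the gas phase. The harmonic treatment stands at a barrier of 20.8 kcal/mol in free energy (harmonic, 1 atm) above the complex of the two partners at ωB97M-V/def2-TZVP//B3LYP-D3(BJ)/def2-SVP in the gas phase. On the molar standard state it stands at a barrier of 20.8 kcal/mol in free energy (harmonic, 1 M) above the complex of the two partners at ωB97M-V/def2-TZVP//B3LYP-D3(BJ)/def2-SVP in the gas phase. The treatment of low modes after Grimme gives each vibration an entropy between that of a harmonic oscillator and that of a free rotor, nearer the rotor the softer the vibration, while zero-point energy and enthalpy stay harmonic. That treatment yields a barrier of 21.4 kcal/mol in free energy (low modes after Grimme, 1 atm) above the complex of the two partners at ωB97M-V/def2-TZVP//B3LYP-D3(BJ)/def2-SVP in the gas phase. Its counterpart on the molar standard state is a barrier of 21.4 kcal/mol in free energy (low modes after Grimme, 1 M) above the complex of the two partners at ωB97M-V/def2-TZVP//B3LYP-D3(BJ)/def2-SVP in the gas phase.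

What does the choice of functional and basis set do? Keeping the structures of the saddle point and of the minima on both sides as B3LYP-D3(BJ)/def2-SVP gave them, the barrier in electronic energy above the complex of the two partners in the gas phase is 15.3 kcal/mol at B3LYP-D3(BJ)/def2-SVP, 18.3 kcal/mol at PBE0-D3(BJ)/def2-SVP, 15.0 kcal/mol at PBE0-D3(BJ)/def2-TZVP and 22.9 kcal/mol at ωB97M-V/def2-TZVP. Taken from the level of the geometries, in electronic energy in the gas phase, the change from B3LYP-D3(BJ)/def2-SVP to PBE0-D3(BJ)/def2-SVP//B3LYP-D3(BJ)/def2-SVP raises the barrier, counted from the complex of the two partners, by 3.0 kcal/mol. With the basis set changed as well, in electronic energy in the gas phase, the change from B3LYP-D3(BJ)/def2-SVP to PBE0-D3(BJ)/def2-TZVP//B3LYP-D3(BJ)/def2-SVP moves the barrier, counted from the complex of the two partners, by 0.3 kcal/mol, which counts as about the same.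

What does a surrounding medium do? Going from the gas phase to a conductor-like polarizable continuum model of acetonitrile at B3LYP-D3(BJ)/def2-SVP, in electronic energy, lowers the barrier, counted from the complex of the two partners, by 4.7 kcal/mol. Next, going from the gas phase to the SMD (solvation model based on density) continuum model of acetonitrile at B3LYP-D3(BJ)/def2-SVP, in electronic energy, lowers the barrier, counted from the complex of the two partners, by 3.9 kcal/mol. Turning to the second solvent, going from the gas phase to a conductor-like polarizable continuum model of toluene at B3LYP-D3(BJ)/def2-SVP, in electronic energy, lowers the barrier, counted from the complex of the two partners, by 2.5 kcal/mol. Finally, going from the gas phase to the SMD (solvation model based on density) continuum model of toluene at B3LYP-D3(BJ)/def2-SVP, in electronic energy, lowers the barrier, counted from the complex of the two partners, by 2.3 kcal/mol.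

Where does the step lead? The step ends in a -32.5 kcal/mol reaction energy in electronic energy between the minima at the two ends of the path at B3LYP-D3(BJ)/def2-SVP in the gas phase. The step also ends in a -35.6 kcal/mol reaction energy in electronic energy between the minima at the two ends of the path at ωB97M-V/def2-TZVP//B3LYP-D3(BJ)/def2-SVP in the gas phase. The blind forecast of -55.0 kcal/mol for the reaction energy in electronic energy between the minima at the two ends of the path at ωB97M-V/def2-TZVP//B3LYP-D3(BJ)/def2-SVP in the gas phase was 19.4 kcal/mol too low.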